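`C=[C:6]1[C:7](=O)O[CH:8]=[CH:4]1`

A: Take the ring of atoms in which the bonds change: C7, C6, C4 and C8. At the saddle point these four reacting atoms close a ring among themselves.

B: Show me where they sit in the starting material.

A: It is `C=[C:6]1[C:7](=O)O[CH:8]=[CH:4]1`. C6 carries the outer methylene group and is bonded to the carbonyl carbon C7 and to C4. C4 is drawn with a double bond to C8, and C8 is linked through the ring oxygen back to C7.

B: And the product?

A: It is `C=[C:6]=[CH:4][CH:8]1O[C:7]1=O`. C7-C6 breaks and C7-C8 forms. The carbonyl carbon is handed from one end of the C6, C4, C8 chain to the other end.

B: Then the remaining two bonds have to adjust.

A: Yes. C6-C4 rises to a double bond, while C8-C4 drops to a single bond. C6 now holds two double bonds, one to the methylene group and one to C4.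

B: And C7, C8 and the oxygen are left as a ring of three atoms, with the carbonyl oxygen still on C7.

A: Right. The lactone as drawn had five ring atoms. The product keeps its ester linkage inside the small ring.

B: So here are the open questions. How high is the saddle point above the starting lactone? How much does that number depend on the level that is named with it?

A: A convention comes before any energy: what follows is electronic energy at B3LYP-D3(BJ)/def2-SVP in the gas phase wherever nothing else is named, with each barrier counted from the minimum at the reactant end of the path. The saddle point and the minima on both sides were optimised there, and every other level is a single point on those structures.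

B: Begin with the geometry's own level, then.

A: For the migration of C7 the calculation gives a 98.8 kcal/mol barrier in electronic energy above the minimum at the reactant end of the path at B3LYP-D3(BJ)/def2-SVP in the gas phase.

B: And how does the product end stand against the reactant end?

A: The two minima are separated by a reaction energy in electronic energy between the minima at the two ends of the path at B3LYP-D3(BJ)/def2-SVP in the gas phase that comes to 52.1 kcal/mol.

B: Now take away the dispersion term and keep the rest.

A: That leaves a 98.4 kcal/mol barrier in electronic energy above the minimum at the reactant end of the path at B3LYP/def2-SVP//B3LYP-D3(BJ)/def2-SVP in the gas phase. As for the term itself, at B3LYP-D3(BJ)/def2-SVP, in electronic energy, the D3(BJ) dispersion term moves the barrier, counted from the minimum at the reactant end of the path, by 0.4 kcal/mol, which counts as about the same.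

B: What do the two levels with the other basis set give?

A: One of them returns a 98.3 kcal/mol barrier in electronic energy above the minimum at the reactant end of the path at M06-2X/def2-TZVP//B3LYP-D3(BJ)/def2-SVP in the gas phase. Against the starting level, going from B3LYP-D3(BJ)/def2-SVP to M06-2X/def2-TZVP//B3LYP-D3(BJ)/def2-SVP, in electronic energy in the gas phase, moves the barrier, counted from the minimum at the reactant end of the path, by 0.4 kcal/mol, which counts as about the same.

B: Its reaction energy?

A: One finds a reaction energy in electronic energy between the minima at the two ends of the path at M06-2X/def2-TZVP//B3LYP-D3(BJ)/def2-SVP in the gas phase that comes to 49.0 kcal/mol.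

B: And the remaining level?

A: There the same step has a 98.6 kcal/mol barrier in electronic energy above the minimum at the reactant end of the path at ωB97M-V/def2-TZVP//B3LYP-D3(BJ)/def2-SVP in the gas phase, together with a reaction energy in electronic energy between the minima at the two ends of the path at ωB97M-V/def2-TZVP//B3LYP-D3(BJ)/def2-SVP in the gas phase that comes to 49.1 kcal/mol.

B: What is its shift against the geometry's own level?

A: For this last one, going from B3LYP-D3(BJ)/def2-SVP to ωB97M-V/def2-TZVP//B3LYP-D3(BJ)/def2-SVP, in electronic energy in the gas phase, moves the barrier, counted from the minimum at the reactant end of the path, by 0.1 kcal/mol, which counts as about the same.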